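`O=[S:2]1(=O)[CH2:6][CH:9]=[CH:8][C:3](Br)=[CH:4][CH2:7]1`

Student: How does S2 leave this ring, and how high is the climb on the way out?

Tutor: Let us begin with the bonds. The two that have to be broken are C6-S2 and C7-S2, in the step drawn as `O=[S:2]1(=O)[CH2:6][CH:9]=[CH:8][C:3](Br)=[CH:4][CH2:7]1>>O=[S:2]=O.Br/[C:3](=[CH:8]/[CH:9]=[CH2:6])[CH:4]=[CH2:7]`. Nothing new has to be joined to S2. On the left, the ring holds seven atoms: S2, C6, C9, C8, C3, C4 and C7, going round. S2 also carries two oxygens, and C3 carries the bromine. On the right, S2 stands in its own molecule with those two oxygens, and the six carbons form one open chain, from C6 through C9, C8, C3 and C4 to C7. Bromine stays on C3. C6 and C7 are the two ends of that chain, and no bond joins them. What has to be made lies inside the chain: C6-C9, C8-C3 and C4-C7 each rise to a double bond, and C9-C8 and C3-C4 each drop to a single bond.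

As drawn, from left to right, this step is a cheletropic loss of sulfur dioxide from a 2,7-dihydrothiepine 1,1-dioxide to a hexa-1,3,5-triene whose middle double bond is cis along the chain.

Before we walk along the path, we need two conventions. Barriers are counted from the minimum at the reactant end of the path; unless something else is named they are given in electronic energy, in the gas phase, at B3LYP-D3(BJ)/def2-SVP. By bond order is meant the Wiberg bond order in the IAO basis, by charge the IAO charge. The path runs in one stage.

Take S2 and its neighbours C6 and C7 as the atoms to watch. Once 1% of the stretch of the path in which the bonds change lies behind, the electronic energy at B3LYP-D3(BJ)/def2-SVP in the gas phase has come to 5.4 kcal/mol above the minimum at the reactant end of the path; C6-S2 measures 1.86 Å (bond order 0.70), C7-S2 measures 1.94 Å (0.66).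

Where does the transition state lie? 50% of the stretch of the path in which the bonds change lies before the transition state.

How high does the path climb while C6-S2 and C7-S2 are breaking? The calculation finds a barrier above the minimum at the reactant end of the path, in electronic energy at B3LYP-D3(BJ)/def2-SVP in the gas phase that comes to 20.2 kcal/mol. Beside it stands a barrier above the minimum at the reactant end of the path, in electronic energy at ωB97M-V/def2-TZVP//B3LYP-D3(BJ)/def2-SVP in the gas phase that comes to 37.4 kcal/mol.

How far have C6-S2 and C7-S2 changed in bond order at that transition state? The two breaking bonds have made 64% of their change in bond order at the transition state, on average: by that measure (under 40% early, over 60% late) it is late; where it lies on the way, in per cent of the stretch, is another measure.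

Go back now to S2, C6 and C7, the atoms we started with. Once 99% of the stretch of the path in which the bonds change lies behind, the electronic energy at B3LYP-D3(BJ)/def2-SVP in the gas phase has come to 15.5 kcal/mol above the minimum at the reactant end of the path; C6-S2 measures 2.72 Å (bond order 0.08), C7-S2 measures 2.93 Å (0.03). At 99% of that stretch the path is not yet at its end: the energy there lies 3.7 kcal/mol above the minimum at the product end of the path. The step as drawn has an 11.8 kcal/mol reaction energy between the minima at the two ends of the path, in electronic energy at B3LYP-D3(BJ)/def2-SVP in the gas phase. On the same geometries the more reliable ωB97M-V/def2-TZVP gives this step a reaction energy of +22.7 kcal/mol.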